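How high is the barrier of this step, when one saddle point can be quoted as several different numbers?

Look first at the drawn reaction, `O=S(=O)(c1ccccc1)/[CH:4]=[CH:1]/[CH:7]=[CH2:9].FC(F)[CH:8]=[O:6]>>O=S(=O)(c1ccccc1)[C@H:4]1[CH:1]=[CH:7][CH2:9][C@@H:8](C(F)F)[O:6]1`. The phenylsulfonyl group sits on C4, at one end of the chain of C4, C1, C7 and C9, and C9 is a methylene end. On the aldehyde, a difluoromethyl group is bonded to C8, the carbon that carries O6. Two bonds form, C9-C8 and C4-O6, so a ring of six atoms closes. C1-C7 rises to a double bond. C9-C7 drops to a single bond. C1-C4 drops to a single bond. C8-O6 drops to a single bond.

As drawn, from left to right, this step is a hetero-Diels-Alder reaction of a diene with a heterodienophile.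

The transition state of this path is endo, with difluoromethyl as the reference group.

What would one expect from these structures alone? The forecaster reasoned that the sulfonyl group lowered the electron density of the diene. The two fluorines should make the aldehyde more electrophilic, but the forecaster expected the orbital gap to stay larger than in a matched pair. The forecaster thought that bonding the oxygen at C4 would be hard with the sulfonyl group there. The forecaster concluded that these features would push the barrier up. As for the overall energy, two pi bonds would be traded for two sigma bonds. The forecaster argued that losing a strong carbonyl pi bond would shrink the gain. The forecaster reasoned that the sulfonyl group would also lose conjugation with the remaining alkene. The forecaster concluded that the reaction would run downhill by a moderate amount.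

Now to the calculation. Here the level is ωB97M-V/def2-TZVP//B3LYP-D3(BJ)/def2-SVP in the gas phase, energies are told in electronic energy and a barrier is measured from the separated molecules, save where something else is named. On that footing, the saddle point has a barrier of 21.0 kcal/mol in electronic energy above the separated molecules at ωB97M-V/def2-TZVP//B3LYP-D3(BJ)/def2-SVP in the gas phase. The blind forecast of 27.0 kcal/mol for the barrier in electronic energy above the separated molecules at ωB97M-V/def2-TZVP//B3LYP-D3(BJ)/def2-SVP in the gas phase turned out 6.0 kcal/mol too high.

That is the bare electronic value, and you can now walk through the other kinds of energy. Zero-point energy is the first correction, and the saddle point then carries a barrier of 23.0 kcal/mol in electronic energy with zero-point energy above the separated molecules at ωB97M-V/def2-TZVP//B3LYP-D3(BJ)/def2-SVP in the gas phase. Enthalpy comes next, with a barrier of 22.0 kcal/mol in enthalpy above the separated molecules at ωB97M-V/def2-TZVP//B3LYP-D3(BJ)/def2-SVP in the gas phase.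

The free energy of activation is the free energy of the saddle point minus that of the separated molecules, the quantity that a rate constant depends on. The harmonic treatment gives a barrier of 36.5 kcal/mol in free energy (harmonic, 1 atm) above the separated molecules at ωB97M-V/def2-TZVP//B3LYP-D3(BJ)/def2-SVP in the gas phase. Treating the low modes after Grimme, the calculation arrives at a barrier of 37.6 kcal/mol in free energy (low modes after Grimme, 1 atm) above the separated molecules at ωB97M-V/def2-TZVP//B3LYP-D3(BJ)/def2-SVP in the gas phase.

The standard state is the last choice. The harmonic treatment now comes to a barrier of 34.6 kcal/mol in free energy (harmonic, 1 M) above the separated molecules at ωB97M-V/def2-TZVP//B3LYP-D3(BJ)/def2-SVP in the gas phase. The low modes after Grimme now come to a barrier of 35.7 kcal/mol in free energy (low modes after Grimme, 1 M) above the separated molecules at ωB97M-V/def2-TZVP//B3LYP-D3(BJ)/def2-SVP in the gas phase.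

Finally, where does the step lead? The path ends with a -28.9 kcal/mol reaction energy in electronic energy between the minima at the two ends of the path at ωB97M-V/def2-TZVP//B3LYP-D3(BJ)/def2-SVP in the gas phase. The geometry method has a -30.0 kcal/mol reaction energy in electronic energy between the minima at the two ends of the path at B3LYP-D3(BJ)/def2-SVP in the gas phase. The step also has a -33.7 kcal/mol reaction energy in electronic energy between the separate, relaxed molecules of the two sides at ωB97M-V/def2-TZVP//B3LYP-D3(BJ)/def2-SVP in the gas phase. The blind forecast of -18.0 kcal/mol for the reaction energy in electronic energy between the separate, relaxed molecules of the two sides at ωB97M-V/def2-TZVP//B3LYP-D3(BJ)/def2-SVP in the gas phase turned out 15.7 kcal/mol too high.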